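`[CH:1]#[N+:8][O-:6].CC(=O)O[C:3]1=[CH:4]CCC1`

Five atoms make up the ring in which everything happens here: C1, N8 and O6 from the small three-atom partner, C3 and C4 from the alkene. The small partner is `[CH:1]#[N+:8][O-:6]`, a linear unit with a hydrogen on C1, a positive formal charge on N8 and a negative one on O6. The alkene partner is `CC(=O)O[C:3]1=[CH:4]CCC1`, a cyclopentene whose double bond runs between C3 and C4. C3 carries the acetoxy group through its oxygen; C4 carries a hydrogen.

The product is `CC(=O)O[C@@:3]12CCC[C@@H:4]1[CH:1]=[N:8][O:6]2`. Reading it against the starting materials, two new bonds appear. C1-C4 forms between the two carbon ends, and O6-C3 forms between the oxide oxygen and the carbon that bears the acetoxy group. C4-C3 drops to a single bond and becomes the shared edge of two fused five-membered rings. C1-N8 is drawn triple at the start and double at the end. C3 ends up with two oxygens attached, one from the ester and one from the new ring.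

That leaves several things open which the drawings cannot tell. Do the two new bonds close in one go, or is there a stop on the way? Which of them changes first? Where on the path does the top of the hill sit, and how high is it?

Some conventions are needed to follow the path. On energies, barriers are counted from the complex of the two partners; unless something else is named they are given in electronic energy, in the gas phase, at B3LYP-D3(BJ)/def2-SVP. On bonding, the bond orders are of Wiberg's kind, in the IAO basis.

Start with the overall form of the path: the path has a single stage. As for the location of the top, the transition state lies at 23% of the stretch of the path in which the bonds change. The climb to it comes out as a barrier of 14.4 kcal/mol in electronic energy above the complex of the two partners at B3LYP-D3(BJ)/def2-SVP in the gas phase. A second treatment of the same geometries yields a barrier of 17.5 kcal/mol in electronic energy above the complex of the two partners at ωB97M-V/def2-TZVP//B3LYP-D3(BJ)/def2-SVP in the gas phase.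

Past the top, the thing to watch is the pair of gaps, carbon to carbon and oxygen to carbon, and how much bonding each one carries. Around the middle of the bond-changing stretch, at 49% of the stretch of the path in which the bonds change the electronic energy at B3LYP-D3(BJ)/def2-SVP in the gas phase is 1.6 kcal/mol above the complex of the two partners, with C1-C4 at 1.81 Å (bond order 0.74), O6-C3 at 2.27 Å (0.39).

Those two gaps raise the question of sequence directly. In the calculation, along the path C1-C4 changes before O6-C3. Each bond has its own marker for this: C1-C4 reaches half of its change at 35% of the stretch of the path in which the bonds change, and O6-C3 reaches half of its change at 59% of that stretch.

What remains is the end of the stretch. Look there at the ring oxygen on C3, the carbon that already holds the ester oxygen, and at how the new bond to it stands beside the carbon-carbon one. The computed path closes like this: at 100% of the stretch of the path in which the bonds change the electronic energy at B3LYP-D3(BJ)/def2-SVP in the gas phase is 38.6 kcal/mol below the complex of the two partners, with C1-C4 at 1.51 Å (bond order 0.99), O6-C3 at 1.57 Å (0.84).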